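`CO[C:6]1=[N:2][C@H:5](C2CCC2)[CH2:8]1`

The bonds that change are C8-C5, C8-C6, N2-C5 and C6-N2, and the step that changes them is `CO[C:6]1=[N:2][C@H:5](C2CCC2)[CH2:8]1>>CO[C:6](/[N:2]=[CH:5]/C1CCC1)=[CH2:8]`.

Which link is lost outright? C8-C5 breaks. The left-hand structure is a ring of four atoms, N2, C5, C8 and C6 in that order around it, with a double bond between C6 and N2. Cutting C8-C5 opens that ring and leaves an open chain running C8, C6, N2, C5.

Is any new pair of atoms joined? None is. C8-C6, N2-C5 and C6-N2 are all present on the left and all remain on the right, so the other three changes are changes of bond order alone. C8-C6 rises to a double bond. N2-C5 rises to a double bond. C6-N2 drops to a single bond.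

Does the bookkeeping close at each atom? C5 gives up its link to C8 and takes a double bond to N2 in exchange. C8 gives up its link to C5 and takes a double bond to C6 in exchange. N2 keeps its two neighbours, and C6 keeps its three.

What becomes of the groups? The methoxy group stays on C6, the cyclobutyl ring and one hydrogen stay on C5, and C8 keeps its two hydrogens as the methylene end of the chain. No hydrogen moves. C5 is a stereocentre on the left. On the right it has three neighbours and is no stereocentre, and the double bond N2-C5 is drawn with C6 and the cyclobutyl ring on opposite sides.

How high is the saddle point between these two structures?

No structure was relaxed in a solvent: each number there rests on single points at the gas-phase geometries and is set against the gas phase; energies are electronic, at B3LYP-D3(BJ)/def2-SVP, the barrier counted from the minimum at the reactant end of the path; 0.5 kcal/mol or less counts as about the same. For the cleavage of C8-C5 the calculation gives a barrier of 34.3 kcal/mol in the gas phase.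

Acetonitrile raises the barrier by 0.3 kcal/mol in the conductor-like model and raises it by 1.1 kcal/mol in SMD: the first counts as about the same as in the gas phase. Toluene raises the barrier by 0.2 kcal/mol in the conductor-like model and raises it by 0.7 kcal/mol in SMD: the first counts as about the same as in the gas phase. Acetonitrile and toluene leave the barrier about where the other does, 0.1 kcal/mol apart, both in the conductor-like model.

The charges are IAO charges. The labelled atoms are the four atoms of the drawn ring, N2, C5, C6 and C8: at them C8-C5 breaks, C8-C6 and N2-C5 each rise to a double bond, and C6-N2 drops to a single bond. At the transition state the labelled atoms bear 0.14 e more charge, signs aside, than at the reactant end of the path. Take 100 steps computed alike whose labelled atoms bear over 0.10 e more charge, signs aside, at the transition state: acetonitrile in the conductor-like model lowers the barrier in 64 of them, leaves it about the same in 21 and raises it in 15; this step is among the 21 with about the same barrier; in SMD acetonitrile raises this step's barrier.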